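`N#CC[S:1](=O)CC#N.N#Cc1ccc([C:5](=[O:7])[O:2][OH:6])cc1`

Let us begin with what stands on the board. On the left, S1 carries one oxygen and two methylene groups, and each methylene group ends in a cyano group. Its partner has a benzene ring with a cyano group para to C5. C5 holds O7 by a double bond and O2 by a single bond, and O2 is joined to O6, which bears H6. So the atom that S1 has to reach is O6, at the end of that chain. Drawn out, the whole step is `N#CC[S:1](=O)CC#N.N#Cc1ccc([C:5](=[O:7])[O:2][OH:6])cc1>>N#CC[S:1](=O)(CC#N)=[O:6].N#Cc1ccc([C:5]([OH:7])=[O:2])cc1`. We read the changes off the two sides. S1-O6 forms as a new bond, and H6-O7 forms too. O6-O2 breaks, and O6-H6 breaks. In the acid that leaves, C5-O7 drops to a single bond and O2-C5 rises to a double bond, so the hydrogen ends up on the former carbonyl oxygen.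

The step drawn here, read from left to right, is an oxidation of a sulfoxide to a sulfone by a peracid. The barrier is computed for the neutral sulfoxide and the neutral peracid in the gas phase, so it gives no rate, and this step alone does not show how a sulfoxide compares with its sulfide.

Two questions stay open for us. How high is the saddle point between these two sides, and how far does that number differ from level to level? We take the saddle point and the minima on both sides as optimised at B3LYP-D3(BJ)/def2-SVP, in the gas phase; every other level we look at is a single point on those geometries. What follows is electronic energy at B3LYP-D3(BJ)/def2-SVP in the gas phase, with each barrier counted from the separated molecules, wherever nothing else is named.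

Our starting number is a barrier that comes to 10.9 kcal/mol in electronic energy above the separated molecules at B3LYP-D3(BJ)/def2-SVP in the gas phase. Across the whole step, from left to right, there is a reaction energy that comes to -50.2 kcal/mol in electronic energy between the separate, relaxed molecules of the two sides at B3LYP-D3(BJ)/def2-SVP in the gas phase.

Next on the board comes a single point with the basis set changed and the rest of the level kept, and it brings a barrier that comes to 11.9 kcal/mol in electronic energy above the separated molecules at B3LYP-D3(BJ)/def2-TZVP//B3LYP-D3(BJ)/def2-SVP in the gas phase. Beside it we write a reaction energy that comes to -65.3 kcal/mol in electronic energy between the separate, relaxed molecules of the two sides at B3LYP-D3(BJ)/def2-TZVP//B3LYP-D3(BJ)/def2-SVP in the gas phase.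

Now we take a different functional and a different basis set at once. What does the saddle point cost there? This single point gives a barrier that comes to 25.9 kcal/mol in electronic energy above the separated molecules at M06-2X/6-311+G(d,p)//B3LYP-D3(BJ)/def2-SVP in the gas phase. The two sides stand apart by a reaction energy that comes to -53.1 kcal/mol in electronic energy between the separate, relaxed molecules of the two sides at M06-2X/6-311+G(d,p)//B3LYP-D3(BJ)/def2-SVP in the gas phase. What is the shift against the level on which the geometries were found? With B3LYP-D3(BJ)/def2-SVP as the reference, M06-2X/6-311+G(d,p)//B3LYP-D3(BJ)/def2-SVP gives a barrier, counted from the separated molecules, that is 15.0 kcal/mol higher, in electronic energy in the gas phase. Outside that comparison, ωB97M-V/def2-TZVP, which benchmarks usually find more accurate, gives this step a barrier of 22.4 kcal/mol on the same geometries. For steps of this kind ωB97M-V/def2-TZVP puts the reaction energy about 14 kcal/mol lower than M06-2X/6-311+G(d,p) does, which would make it about -67 kcal/mol for this step.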